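`C[Si](C)(C)C[n:3]1[n:8][c:4](C)[o:9][c:6]1=O`

Are C4-O9 and N3-C6, both of them ring bonds, the bonds that have to be broken in `C[Si](C)(C)C[n:3]1[n:8][c:4](C)[o:9][c:6]1=O>>C[Si](C)(C)C[N-:3][N+:8]#[C:4]C.O=[C:6]=[O:9]`, and does any new bond have to be made?

The step drawn here, read from left to right, is a loss of carbon dioxide from a 1,3,4-oxadiazol-2(3H)-one to a nitrile imine.

C4-O9 and N3-C6 both break, and that is the whole of the breaking. No new bond joins two atoms that were apart in the reactant. The remaining changes lie in bonds that already exist.

What is the reactant? It is a neutral molecule with a five-membered ring. Going round the ring, one meets N3, N8, C4, O9 and C6, and then N3 again. As drawn, C4-N8 is the double bond of the ring, while C6-O9 and C4-O9 are single bonds.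

What sits at the reacting atoms? C4 carries a methyl group. C6 carries a carbonyl oxygen outside the ring, so C6 is bonded to three atoms: that oxygen, O9 and N3. N3 carries the trimethylsilylmethyl group, attached through its methylene carbon. N8 and O9 carry no substituent.

What is new in the products? The ring is gone and two molecules stand in its place. In the linear carbon dioxide, C6-O9 rises to a double bond, and C6 now bears two doubly bonded oxygens. In the open-chain partner, C4 is triply bonded to N8, which bears a positive formal charge, and N3 bears a negative formal charge. N8-N3 is drawn as a single bond on both sides.

Gas phase, electronic energies, barriers from the reactant at its lowest located minimum; the geometries come from B3LYP-D3(BJ)/def2-SVP. 55.9 kcal/mol at B3LYP/def2-SVP, 55.0 kcal/mol at B3LYP-D3(BJ)/def2-SVP: this step's barrier moves by -0.9 kcal/mol between the two. That move has a median of +0.1 kcal/mol in its class (82 steps computed alike) and runs from -0.2 kcal/mol to +0.2 kcal/mol in eight of ten: this step lies under the lower end of that span. A small median move, +0.1 kcal/mol: what counts on a next step of this class computed alike is the allowance, 0.3 kcal/mol around the barrier at B3LYP/def2-SVP with the median added: it held in eight of ten or more of these steps. On this step itself 55.9 kcal/mol with the median added gives 56.0 kcal/mol, 1.0 kcal/mol from the 55.0 kcal/mol at B3LYP-D3(BJ)/def2-SVP: outside that allowance; taken as it is, the barrier at B3LYP/def2-SVP misses that at B3LYP-D3(BJ)/def2-SVP by 0.9 kcal/mol; this step is one of the 82 steps counted.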